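Which groups sit on the reacting atoms of `C[CH2:4][OH:5].C[C@@H](Cl)[CH:1]=[O:7]>>C[CH:4]=[O:5].C[C@@H](Cl)[CH2:1][OH:7]`? In ethanol, `C[CH2:4][OH:5]`, C4 bears a methyl group, O5, H4 and one further hydrogen, and O5 bears H5. In the aldehyde `C[C@@H](Cl)[CH:1]=[O:7]`, C1 is double-bonded to O7 and carries one hydrogen, and its neighbouring carbon is a stereocentre bearing chlorine, a methyl group and a hydrogen.

As drawn, from left to right, this step is an uncatalysed transfer of two hydrogens from an alcohol to a carbonyl group.

Which bonds change, and between which atoms? H4 passes from C4 to C1: H4-C4 breaks and H4-C1 forms. H5 passes from O5 to O7: O5-H5 breaks and H5-O7 forms. C4-O5 rises to a double bond, giving acetaldehyde, `C[CH:4]=[O:5]`. C1-O7 drops to a single bond, giving the chloroalcohol `C[C@@H](Cl)[CH2:1][OH:7]`, where C1 is a methylene carbon carrying the former H4 and O7 is a hydroxyl oxygen bearing the former H5.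

Barriers are heights above the separated molecules; barriers are told in electronic energy, at B3LYP-D3(BJ)/def2-SVP; the geometries are those optimised in the gas phase, and a solvent model enters by single-point energies on them.

In the gas phase this step's barrier is 16.2 kcal/mol; in a conductor-like polarizable continuum model of toluene it is 17.5 kcal/mol, a shift of +1.3 kcal/mol with the change of medium.

With 249 steps of this class counted, the barrier shifts by a median of +1.4 kcal/mol, in eight of ten steps by +1.0 kcal/mol to +1.7 kcal/mol; this step, itself counted, lies within that span.

Turning to a further step of this class, the estimate of the barrier in the conductor-like model of toluene is the value in the gas phase plus 1.4 kcal/mol, plus or minus 0.4 kcal/mol, the span's greatest distance from the median; the margin speaks of the shift alone and leaves open whether the continuum model is right.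

On the present step 16.2 kcal/mol plus 1.4 kcal/mol comes out at 17.6 kcal/mol, and the calculation in the conductor-like model of toluene has 17.5 kcal/mol; the two lie 0.1 kcal/mol apart, inside the margin; had nothing been added, 1.3 kcal/mol would lie between the two. On the same geometries the more reliable ωB97M-V/def2-TZVP gives this step a gas-phase barrier of 25.2 kcal/mol.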